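`O=C(c1ccc(-n2ccnc2)cc1)C[C@H:3](c1cc(Cl)ccc1)[NH:7]/N=C(\c1ccccn1)N.[O:6][N:9]1C(c2c(C1=O)cccc2)=O`

The forecaster thought C3 unusually activated on seeing `O=C(c1ccc(-n2ccnc2)cc1)C[C@H:3](c1cc(Cl)ccc1)[NH:7]/N=C(\c1ccccn1)N.[O:6][N:9]1C(c2c(C1=O)cccc2)=O>>[NH:7](/N=C(/N)c1ncccc1)[C:3](CC(c1ccc(cc1)-n1cncc1)=O)c1cc(Cl)ccc1.C1([N:9](C(=O)c2ccccc12)[OH:6])=O`. This is a hydrogen atom transfer to the phthalimide N-oxyl radical. The forecaster saw the structures, the bonds that change, the method and what was asked, and no number. C3 carries H3, N7, the chlorophenyl ring and a methylene joined to the aryl ketone, and O6 is bonded to N9 of the phthalimide oxyl.

The forecaster reasoned that the chlorophenyl ring would spread the spin of a radical at C3. It expected the lone pair on N7 to help as well. The methylene was thought to add only a mild inductive effect. The forecaster judged the carbon-hydrogen bond at C3 to be much weaker than an ordinary benzylic one. It expected a fairly strong oxygen-hydrogen bond on O6, and it reasoned that the step should release energy.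

The forecaster pictured a polarity match between the electrophilic oxyl and the carbon beside N7. Some charge transfer into the imide at the transition state should pull the barrier down further. Other things should push the other way. It expected the partners to be held together by contacts from the N7 hydrogen or the amino group to the imide oxygens. That binding would need partial reorganising to bring O6 to H3. The C3-H3 bond should also have to line up with the nitrogen lone pair and the ring. The forecaster reasoned that lost stretching zero-point energy and small entropy changes would offset each other.

Since the step should release energy, the forecaster expected a somewhat early transition state. H3 should stay closer to C3 than to O6, with C3-H3 stretched only moderately.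

Now for the computed picture. Barriers are counted from the complex of both partners, as gas-phase free energy (1 atm, 298 K, Grimme's treatment of low modes). OrbMol v2 (a neural network potential) provided both energies and geometries. The potential imitates ωB97M-V/def2-TZVPD. A small network taught on similar steps at the potential's target DFT level corrected the electronic energies.

This step carries an activation barrier of 13.5 kcal/mol; the blind guess of 8.5 kcal/mol for the barrier was 5.0 kcal/mol too low. Between the two sides the computation finds an energy change of -1.8 kcal/mol, from start to end of the path, where the products lie together as one complex. One conformer and arrangement of the partners was followed, and a lower one is not ruled out.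

The heavy-atom bonds beside the transferred hydrogen are worth reading as well. Around the carbon, the structures show N7-C3 of length 1.46 Å at the path's reactant end, N7-C3 at 1.40 Å at the saddle point and N7-C3 at 1.36 Å at the product end. The phthalimide side has N9-O6 of length 1.25 Å in the path's first minimum, N9-O6 at 1.31 Å at the transition state and N9-O6 at 1.36 Å at the path's product end.

Now to the hydrogen itself. At the carbon, the optimised structures give a C3-H3 separation of 1.09 Å in the path's first minimum and C3-H3 at 1.26 Å at the saddle. The forecast of 1.25 Å for C3-H3 was 0.01 Å too short. On the oxygen side, the calculation returns H3-O6 measuring 0.97 Å at the path's product end and H3-O6 at 1.32 Å at the transition state. The forecast of 1.30 Å for H3-O6 ended up 0.02 Å too short. The drawing leaves out a hydrogen bond from a hydrogen on nitrogen that stays on its atom to a ring nitrogen (four bonds from N7), present at all three points. The thermal terms were taken from the uncorrected potential.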